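`C[Si](C)(C)CC[C@@:5]1([O:7]C)[N:1]=[N:9]1`

C5 in `C[Si](C)(C)CC[C@@:5]1([O:7]C)[N:1]=[N:9]1` carries a methoxy group through O7 and a two-carbon chain that ends at a trimethylsilyl group. Two methylene groups stand between C5 and the silicon atom, and the methyl group of the methoxy group sits on O7. The remaining two bonds of C5 go to N1 and N9. The whole step as drawn is `C[Si](C)(C)CC[C@@:5]1([O:7]C)[N:1]=[N:9]1>>C[Si](C)(C)CC[C:5][O:7]C.[N:1]#[N:9]`.

The step drawn here, read from left to right, is a loss of dinitrogen from a diazirine to a carbene.

What does the ring look like? It has three atoms, C5, N1 and N9, and N1 and N9 are joined to each other by a double bond. Each nitrogen atom has just two neighbours, C5 and the other nitrogen atom, and bears no hydrogen. C5 is the one saturated ring atom, with four single bonds. No formal charge is drawn on any atom of the reactant.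

Which bonds change? Two bonds break: C5-N1 and C5-N9. Both belong to the ring and both end at C5, so the ring is gone from the product side. N1-N9 rises from a double bond to a triple bond, and the two nitrogen atoms leave as `N#N`, a molecule of its own.

What does C5 bear in the product? In `C[O:7][C:5]CC[Si](C)(C)C` it has two neighbours, O7 and the first methylene group of the chain, and it is the carbene carbon. The trimethylsilyl group and the two methylene groups are drawn the same on both sides of the arrow.

The geometries come from B3LYP-D3(BJ)/def2-SVP; the barriers, electronic energies in the gas phase, count from the reactant at its lowest located minimum. Between B3LYP/def2-SVP and B3LYP-D3(BJ)/def2-SVP this step's barrier moves by -0.1 kcal/mol: from 28.7 kcal/mol to 28.6 kcal/mol. Its class, 53 steps computed alike, has a median of -0.3 kcal/mol for that change, with eight of ten from -0.9 kcal/mol to +0.6 kcal/mol: this step lies inside that span. Between B3LYP/def2-SVP and B3LYP-D3(BJ)/def2-SVP the class's median move is small, -0.3 kcal/mol: on a next step of this class computed alike it is the allowance that counts: 0.9 kcal/mol around the barrier at B3LYP/def2-SVP with the median added, as in eight of ten or more of these steps. This step's own sum, 28.4 kcal/mol, misses its barrier at B3LYP-D3(BJ)/def2-SVP by 0.2 kcal/mol: within the allowance; without the median added the miss is 0.1 kcal/mol; this step is one of the 53 steps counted.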